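`C/[CH:4]=[CH:9]/Cl.C[C:6](=[O:7])[O:10][OH:5]`

Look for three bonds to be made, C4-O5, C9-O5 and H5-O7, and two to be broken, O5-H5 and O5-O10, in this reaction: `C/[CH:4]=[CH:9]/Cl.C[C:6](=[O:7])[O:10][OH:5]>>C[C@H:4]1[C@H:9](Cl)[O:5]1.C[C:6]([OH:7])=[O:10]`. The step drawn here, read from left to right, is an epoxidation of an alkene by a peracid (the Prilezhaev reaction).

What do you have on the left? The alkene is `C/[CH:4]=[CH:9]/Cl`, a chain of three carbons with a chlorine at one end. Its double bond joins C4 and C9. C4 carries a methyl group and one hydrogen; C9 carries the chlorine and one hydrogen. As drawn, the methyl group and the chlorine stand trans across the double bond. The peracid is `C[C:6](=[O:7])[O:10][OH:5]`, peracetic acid. Follow its chain from the methyl group: C6 bears a double bond to O7 and a single bond to O10, O10 is joined to O5, and O5 carries H5.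

Which oxygen does the alkene receive? You want O5, the end atom of that chain. O5-O10 breaks, O5-H5 breaks, and C4-O5 and C9-O5 form. H5 moves over to O7, where H5-O7 forms. C4-C9 drops to a single bond. In the acid, C6-O7 drops to a single bond and O10-C6 rises to a double bond.

And what is new on the right? You now have `C[C@@H:4]1[O:5][C@H:9]1Cl`, an epoxide with a three-membered ring of C4, C9 and O5, the methyl group on C4 and the chlorine on C9. Beside it stands `C[C:6](=[O:10])[OH:7]`, acetic acid, in which O7 bears the former H5 and O10 is the carbonyl oxygen.

Barriers from the separated molecules, in electronic energy, in the gas phase, on geometries optimised at B3LYP-D3(BJ)/def2-SVP. This step's barrier is 18.2 kcal/mol at B3LYP/def2-SVP and 14.2 kcal/mol at B3LYP-D3(BJ)/def2-SVP: it moves by -4.0 kcal/mol. Eight of ten of the 149 steps of its class computed alike show a move between -5.4 kcal/mol and -3.5 kcal/mol, with a median of -4.3 kcal/mol: this step lies inside that span. What to allow for on a next step of this class computed alike: 1.1 kcal/mol around the barrier at B3LYP/def2-SVP with the class's median added, as in eight of ten or more of these steps. Held against this step: the sum, 13.9 kcal/mol, lies 0.3 kcal/mol from the barrier at B3LYP-D3(BJ)/def2-SVP, 14.2 kcal/mol: inside the allowance.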